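The bonds to be made and broken stand in the reaction `C=[C:9]1OC(C)(O)[CH:1]([OH:8])[O:3]1>>C=[C:9](OC(C)(O)[CH:1]=[O:3])[OH:8]`: C9-O8 forms, C9-O3 breaks and C1-O8 breaks. In this step, as in every member of its class, a carbon-oxygen bond forms, two carbon-oxygen bonds break and a carbon-oxygen single bond becomes a double bond; the members are steps that start from one molecule, all from two public data sets and recomputed here. For the class it counts which bonds change and which of them share an atom, nothing else in the molecule; no member has more than 10 non-hydrogen atoms. The reactant is a five-membered ring of three carbons and two oxygens, running from C9 through O3 and C1 to an unlabelled carbon and an unlabelled oxygen and back to C9. C9 stands between the two ring oxygens and carries a methylene group through an exocyclic carbon-carbon double bond. C1 carries one hydrogen and two singly bonded oxygens: O3, in the ring, and O8, the oxygen of a hydroxyl group outside it. The unlabelled ring carbon next to C1 bears a methyl group and a second hydroxyl group. O3 is bonded to both C9 and C1, and O8 is linked to C9 through C1 and O3. At the saddle point the reacting atoms C9, O8, C1 and O3 form a ring of four atoms. The product has no ring. C1-O3 rises to a double bond, and C1, bearing its hydrogen, is an aldehyde carbon. C9 now bears the hydroxyl group of O8, the methylene group and the unlabelled oxygen, which is its one link to the carbon next to C1. Measured from the minimum at the reactant end of the path, the two barriers share one level, B3LYP-D3(BJ)/def2-SVP, which also gave geometries and harmonic frequencies; the gas counts as ideal, 1 atm, 298.15 K; in this class one molecule passes through the saddle point. A Gibbs free energy of activation adds to the electronic barrier the changes in zero-point energy, thermal enthalpy and, times minus the temperature, entropy. In electronic energy the barrier is 79.6 kcal/mol, in free energy 77.2 kcal/mol: this step's correction comes to -2.4 kcal/mol. Four in five of 110 counted steps of the class show a correction from -3.4 kcal/mol to -0.9 kcal/mol, median -2.1 kcal/mol; this step's correction lies inside that range. The rule to carry over: electronic barrier less 2.1 kcal/mol gives the barrier in free energy, within 1.3 kcal/mol for at least four in five counted steps. 79.6 kcal/mol less 2.1 kcal/mol leaves 77.5 kcal/mol; computed: 77.2 kcal/mol; the gap, 0.3 kcal/mol, lies inside the margin.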